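Which bonds have to be made and broken in `FC(F)(F)c1cccc([C@@H:4]([CH:1]=[CH2:8])[O:5][C:6](C(Cl)(Cl)Cl)=[NH:7])c1>>FC(F)(F)c1cccc(/[CH:4]=[CH:1]\[CH2:8][NH:7][C:6](C(Cl)(Cl)Cl)=[O:5])c1`? N7-C8 forms and O5-C4 breaks. One new bond joins the nitrogen to the terminal carbon of the vinyl group, and the bond from the oxygen to the benzylic carbon is lost. The atoms C4, C1 and C8 are the three carbons of the allyl unit, and O5, C6 and N7 are the three atoms of the imidate unit.

What are the two molecules? On the left stands an allylic imidate: O5 links C4 to C6, and C6 is joined to N7 by a double bond. On the right stands an amide: N7 now links C8 to C6, and C6 carries O5 as its carbonyl oxygen. The same atoms appear on both sides, rearranged within one molecule.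

The step drawn here, read from left to right, is a [3,3]-sigmatropic rearrangement of an allylic imidate to an amide (the Overman type).

What becomes of the other bonds between these atoms? In the imidate unit, C6-O5 rises to a double bond. N7-C6 drops to a single bond. In the allyl unit, C4-C1 rises to a double bond. C1-C8 drops to a single bond. The carbon-carbon double bond of the product therefore stands at the other end of the allyl unit, between the aryl-bearing carbon and the central carbon.

Which groups sit at the reacting atoms? C4 is a stereocentre in the reactant. It bears one hydrogen and a benzene ring, and that ring has a trifluoromethyl group in the meta position to C4. C1 bears one hydrogen. C8 is a bare methylene end with two hydrogens. C6 bears a trichloromethyl group, and N7 bears one hydrogen.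

What shape do the reacting atoms take on the way? At the saddle point, N7, C6, O5, C4, C1 and C8 form a ring of six atoms, in the chair form.

How high is the climb, and how far have N7-C8 and O5-C4 come at that saddle point?

A bond's progress is the share made of its change in Wiberg bond order from end to end of the path; the energies, electronic, in the gas phase, at B3LYP-D3(BJ)/def2-SVP, count from the minimum at the reactant end of the path. This step's barrier is 28.6 kcal/mol and its reaction energy -21.9 kcal/mol. The saddle point has N7-C8 at 2.32 Å (bond order 0.23) and O5-C4 at 2.01 Å (bond order 0.35).

The 221 steps of its class, computed alike, have a median of 44% for how far the two forming and breaking bonds have come at the saddle point, and eight of ten lie between 41% and 47%; here it is 42% on the mean: this step lies at the lower edge of that span, within a point of its end. Halved at the median of their reaction energies, -20.4 kcal/mol, these steps show a median of 43% at the saddle points of the more downhill half and of 46% in the other half: 3 points apart, the more downhill half the less far along, but step by step the tie is weak (a correlation of +0.46 between reaction energy and progress; under +0.50): in this class the two halves do not part clearly; this step is of the more downhill half. Three classes, computed alike and ordered by their median reaction energies, each with that median and, behind it, the median of how far the bonds have come at its saddle points: a 1,3-dipolar cycloaddition of a nitrile ylide to an imine, 35 steps: -56.2 kcal/mol, 26%; this step's class, 221 steps: -20.4 kcal/mol, 44%; a 1,5-shift of a silyl group between the two oxygens of a silyl enol ether of a 1,3-dicarbonyl compound, 49 steps: +0.7 kcal/mol, 50%.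

In 0 of every 100 steps of this step's class the bond that stands in N7-C8's place is further along at the saddle point than the one in O5-C4's, in 94 the other way round; in 6 the two are level or no call can be made; in this step O5-C4 is the further along. Eight of ten or more of the steps of this step's class keep within 3 points of its median; allow for as much on a next step of the class. On the same geometries the more reliable ωB97M-V/def2-TZVP gives this step a barrier of 36.0 kcal/mol and a reaction energy of -17.6 kcal/mol. At ωB97M-V/def2-TZVP the median reaction energy for this step's class would be about -17 kcal/mol in place of -20.4 kcal/mol.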